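Begin at the reactant end of the path, before any bond has started to change. The reaction as drawn is `CC(=O)[N-:8][N+:4](C)=[CH2:5].C[C:2]#[C:3]C(F)(F)F>>CC(=O)[N:8]1[N:4](C)[CH2:5][C:3](C(F)(F)F)=[C:2]1C`. As drawn, from left to right, this step is a 1,3-dipolar cycloaddition of an azomethine imine to an alkyne.

What do you have in front of you? Two molecules. The azomethine imine is `CC(=O)[N-:8][N+:4](C)=[CH2:5]`, and its reacting part is a chain of three atoms: N8, N4 and C5. Look at the formal charges: N8 carries the negative one, N4 the positive one. N4 is joined to C5 by a double bond and to N8 by a single bond. What sits on these atoms? N8 bears an acetyl group, whose carbonyl carbon is bonded directly to N8. N4 bears a methyl group. C5 is a methylene end, with two hydrogens and nothing else.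

The alkyne is `C[C:2]#[C:3]C(F)(F)F`. Its triple bond joins C2 and C3, and the two ends differ. C2 bears a methyl group. C3 bears a trifluoromethyl group.

Which atoms meet? Read the labels across the arrow. The methylene carbon C5 bonds to C3, the alkyne carbon that carries the trifluoromethyl group: C5-C3 is a new bond. The acetyl-bearing nitrogen N8 bonds to C2, the alkyne carbon that carries the methyl group: N8-C2 is a new bond as well. Two bonds form, and they tie the ends of the three-atom chain to the ends of the triple bond.

And what gives way? No bond breaks outright. C5-N4 drops to a single bond, and C3-C2 drops to a double bond. The formal charges on N8 and N4 are gone from the product as drawn.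

Now look at that product, `CC(=O)[N:8]1[N:4](C)[CH2:5][C:3](C(F)(F)F)=[C:2]1C`. It holds a five-membered ring. Go round it from N8 and you pass N4, C5, C3 and C2, then arrive back at N8. Every group has stayed on its atom: acetyl on N8, methyl on N4, methyl on C2, trifluoromethyl on C3. C5 is now a ring methylene between N4 and C3, and the one double bond of the ring runs between C3 and C2.

A bond's progress is the share made of its change in Wiberg bond order from end to end of the path; the energies, electronic, in the gas phase, at B3LYP-D3(BJ)/def2-SVP, count from the complex of the two partners. 9.3 kcal/mol is the barrier, -58.0 kcal/mol the reaction energy. The saddle point has C5-C3 at 2.22 Å (bond order 0.28) and N8-C2 at 2.41 Å (bond order 0.22). There the two forming bonds have come 24% of their way on the mean; in its class, 57 steps computed alike, the median is 24% and eight of ten lie between 23% and 26%: this step lies at that median. Up to a reaction energy of -58.7 kcal/mol, their median, these steps make up the more downhill half, with saddle points at a median of 24%; the other half at 25%: within a point of each other: in this class the two halves do not part; this step is of the less downhill half. Its class beside two others computed alike, in the order of their median reaction energies; each gives that median and the median of how far the bonds have come at the saddle points: this step's class, 57 steps: -58.7 kcal/mol, 24%; a hetero-Diels-Alder reaction of a diene with a heterodienophile, 614 steps: -15.4 kcal/mol, 43%; a Nazarov cyclisation, 34 steps: -2.8 kcal/mol, 45%. In this step's class the bonds have come within 2 points of the class's median in eight of ten or more of the steps: so much to allow for on a next step of the class.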